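The trifluoromethyl member: `FC(F)(F)[C:2]([O:9][CH2:6][CH:4]=[CH2:5])=[S:3]>>FC(F)(F)[C:2](=[O:9])[S:3][CH2:5][CH:4]=[CH2:6]`

The isopropyl member: `CC(C)[C:2]([O:9][CH2:6][CH:4]=[CH2:5])=[S:3]>>CC(C)[C:2](=[O:9])[S:3][CH2:5][CH:4]=[CH2:6]`

Read from left to right, both reactions drawn here are of one class: each is a [3,3] rearrangement of an O-allylic thiono compound to the S-allylic thiolo compound, drawn as one step.

Same in both: the reacting core. C2 carries a double bond to S3 and a single bond to O9, and O9 carries an allyl chain: methylene C6, then C4, then terminal methylene C5, with the double bond between C4 and C5. Read along the chain, the atoms run S3, C2, O9, C6, C4, C5, so S3 and C5 are its two ends. S3-C5 forms and O9-C6 breaks. Around those two, C2-O9 rises to a double bond, S3-C2 drops to a single bond, C6-C4 rises to a double bond, and C4-C5 drops to a single bond.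

One thing is changed: the group on C2. The trifluoromethyl member has a carbon with three fluorines there; the isopropyl member has a carbon with two methyl groups and one hydrogen. Neither of the two bonds that form or break touches C2, but C2 stands right next to S3, which takes the new bond, and right next to O9, which parts from C6. Each product keeps its group on C2, now with O9 as the carbonyl oxygen, and the allyl chain hangs on S3 through C5.

Either member's barrier starts from the reactant at its lowest located minimum; no lower barrier is named where the two lie within 1.0 kcal/mol; electronic energy and the gas phase hold for every barrier here; both levels are asked on one set of geometries, optimised at B3LYP-D3(BJ)/def2-SVP. Each member's transition state is a chair; the boat paths are not compared here.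

At B3LYP-D3(BJ)/def2-SVP the calculation gives 24.7 kcal/mol for the trifluoromethyl member and 30.1 kcal/mol for the isopropyl member; the gap is 5.4 kcal/mol, and the lower barrier is the trifluoromethyl member's.

At ωB97M-V/def2-TZVP, the trifluoromethyl member has a barrier of 29.6 kcal/mol and the isopropyl member one of 34.7 kcal/mol: the trifluoromethyl member has the lower one, by 5.1 kcal/mol.

From B3LYP-D3(BJ)/def2-SVP to ωB97M-V/def2-TZVP the trifluoromethyl member's barrier moves by +4.9 kcal/mol and the isopropyl member's by +4.6 kcal/mol: the gap (the isopropyl member's barrier less the trifluoromethyl member's) goes from +5.4 kcal/mol to +5.1 kcal/mol and so moves by 0.3 kcal/mol.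

Over 143 counted pairs, made of 121 reactions of this class, barriers move by 5.1 kcal/mol in the median, gaps by 0.4 kcal/mol, each taken without its sign; in eight of ten pairs the gap moves by 0.8 kcal/mol at most; among the 79 pairs with a called gap at B3LYP-D3(BJ)/def2-SVP the order is the same at ωB97M-V/def2-TZVP for 68, the other way round for none and too close to call for 11; this pair is among those counted.

As for a further pair of this class, the estimate of the gap at ωB97M-V/def2-TZVP is the gap at B3LYP-D3(BJ)/def2-SVP, to within 0.8 kcal/mol in eight cases of ten; a single barrier is another matter: its median move, 5.1 kcal/mol, is at least twice the gap's, 0.4 kcal/mol; the 0.8 kcal/mol comes from the spread of the gaps' moves and holds nothing of the error of either level.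

Here the gap moves by 0.3 kcal/mol and so lies within the 0.8 kcal/mol that eight of ten keep; the trifluoromethyl member has the lower barrier at B3LYP-D3(BJ)/def2-SVP and at ωB97M-V/def2-TZVP alike: the order holds.

How often such an estimate holds was counted on some computed cases of the class; for further cases it may hold less often.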